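Bonds to make and break in `C[Si](C)(C)/[CH:9]=[C:11](Cl)/[CH:4]=[CH:7]\[CH:3]=[CH:2]/[CH3:6]>>C[Si](C)(C)[CH2:9]/[C:11](Cl)=[CH:4]\[CH:7]=[CH:3]/[CH:2]=[CH2:6]`: H6-C9 has to form and H6-C6 has to break. The step drawn here, read from left to right, is a [1,7]-sigmatropic hydrogen shift.

The reactant `[CH3:6]\[CH:2]=[CH:3]/[CH:7]=[CH:4]\[C:11](Cl)=[CH:9]\[Si](C)(C)C` is an open-chain triene, and the reacting carbons read along the chain as C6, C2, C3, C7, C4, C11, C9, seven in all. C6 is a methyl end: it carries H6 plus two further hydrogens, and its one carbon neighbour is C2. The three double bonds as drawn are C2-C3, C7-C4 and C11-C9. C2, C3, C7 and C4 each bear one hydrogen. C11 bears chlorine and no hydrogen. C9, at the other end of the chain, bears one hydrogen and the trimethylsilyl group, attached through silicon. Both substituents therefore stand at the end that receives H6, on neighbouring carbons, and the end that gives up H6 has hydrogens alone beyond C2. Neither drawn molecule holds a ring.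

All three double bonds change place in the same step. C2-C3, C7-C4 and C11-C9 each drop to a single bond, while C6-C2, C3-C7 and C4-C11 each rise to a double bond.

In the product `[CH2:6]=[CH:2]/[CH:3]=[CH:7]\[CH:4]=[C:11](\Cl)[CH2:9][Si](C)(C)C`, C6 is a terminal methylene end with two hydrogens. C9 is now a saturated carbon holding the former H6, its original hydrogen, the silicon of the trimethylsilyl group and C11. C11 keeps its chlorine and has its double bond to C4.

Counted from the reactant at its lowest located minimum: electronic energies, gas phase, geometries from B3LYP-D3(BJ)/def2-SVP throughout. Between M06-2X/def2-TZVP and ωB97M-V/def2-TZVP this step's barrier moves by +1.5 kcal/mol: from 24.0 kcal/mol to 25.5 kcal/mol. Its class, 151 steps computed alike, has a median of +1.4 kcal/mol for that change, with eight of ten from +1.0 kcal/mol to +1.9 kcal/mol: this step lies inside that span. A next step of this class computed alike: its barrier at M06-2X/def2-TZVP plus the class's median, give or take 0.5 kcal/mol, is what to expect at ωB97M-V/def2-TZVP: it held in eight of ten or more of these steps. For this step too the sum came within the allowance: 25.4 kcal/mol, 0.1 kcal/mol from its barrier at ωB97M-V/def2-TZVP.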